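On the board we draw `CC/[CH:7]=[N+:1](/C)[O-:6].c1ccc([C:4]#[CH:9])nc1>>CC[C@@H:7]1[N:1](C)[O:6][C:4](c2ccccn2)=[CH:9]1`, and we read off first what sits on the reacting atoms. C7 carries an ethyl group and a hydrogen. N1 carries a methyl group and O6, with a positive formal charge on N1 and a negative one on O6. C4 carries the pyridine ring, and C9 carries a hydrogen. C7-C9 forms and O6-C4 forms, and the drawn product is a ring of five atoms with C7-N1 as a single bond and C9-C4 as a double bond. As drawn, from left to right, this step is a 1,3-dipolar cycloaddition of a nitrone to an alkyne.

From the structures alone, the forecaster reasoned that the linear alkyne would have to bend. It reasoned that the pyridine ring would lower the empty orbital of the alkyne and trim the barrier. For the reaction energy, the forecaster reasoned that two pi bonds would be traded for two sigma bonds. It expected conjugation of the new ring double bond with the pyridine ring to add stabilization. It expected the lost delocalization of the nitrone and the weak nitrogen-oxygen single bond to limit the gain.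

Before any energy we fix the frame: unless something else is named, barriers are counted from the separated molecules and given in electronic energy, in the gas phase, at ωB97M-V/def2-TZVP//B3LYP-D3(BJ)/def2-SVP. At the saddle point the calculation finds a barrier of 13.1 kcal/mol in electronic energy above the separated molecules at ωB97M-V/def2-TZVP//B3LYP-D3(BJ)/def2-SVP in the gas phase. The blind forecast of 15.0 kcal/mol for the barrier in electronic energy above the separated molecules at ωB97M-V/def2-TZVP//B3LYP-D3(BJ)/def2-SVP in the gas phase turned out 1.9 kcal/mol too high, which counts as a hit.

Now we walk through the kinds of energy, beginning from that bare electronic value. Zero-point energy brings us to a barrier of 13.7 kcal/mol in electronic energy with zero-point energy above the separated molecules at ωB97M-V/def2-TZVP//B3LYP-D3(BJ)/def2-SVP in the gas phase. The enthalpy of activation is the difference in enthalpy between the saddle point and the separated molecules: the electronic energy plus zero-point energy, thermal energy and the pressure-volume term. Here we have a barrier of 13.5 kcal/mol in enthalpy above the separated molecules at ωB97M-V/def2-TZVP//B3LYP-D3(BJ)/def2-SVP in the gas phase. Free energy comes next, starting from a barrier of 25.7 kcal/mol in free energy (harmonic, 1 atm) above the separated molecules at ωB97M-V/def2-TZVP//B3LYP-D3(BJ)/def2-SVP in the gas phase. The treatment of the low modes gives a barrier of 27.1 kcal/mol in free energy (low modes after Grimme, 1 atm) above the separated molecules at ωB97M-V/def2-TZVP//B3LYP-D3(BJ)/def2-SVP in the gas phase. Changing the standard state brings us to a barrier of 23.8 kcal/mol in free energy (harmonic, 1 M) above the separated molecules at ωB97M-V/def2-TZVP//B3LYP-D3(BJ)/def2-SVP in the gas phase.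

Now we keep the structures and change the method. Level after level on the same structures (the saddle point and the minima on both sides, from B3LYP-D3(BJ)/def2-SVP), the barrier in electronic energy above the separated molecules in the gas phase reads 7.0 kcal/mol at B3LYP-D3(BJ)/def2-SVP, 14.7 kcal/mol at M06-2X/def2-TZVP, 9.7 kcal/mol at PBE0-D3(BJ)/def2-TZVP, 14.5 kcal/mol at ωB97X-D/def2-TZVP and 13.1 kcal/mol at ωB97M-V/def2-TZVP.

Continuum media come at the end of this walk. The barrier, counted from the separated molecules, rises by 1.7 kcal/mol on the way from the gas phase into the SMD (solvation model based on density) continuum model of toluene, at B3LYP-D3(BJ)/def2-SVP, in electronic energy. Turning to the other medium, the barrier, counted from the separated molecules, rises by 2.4 kcal/mol on the way from the gas phase into the SMD (solvation model based on density) continuum model of acetonitrile, at B3LYP-D3(BJ)/def2-SVP, in electronic energy.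

Where does the step lead? The path gives a -44.3 kcal/mol reaction energy in electronic energy between the minima at the two ends of the path at ωB97M-V/def2-TZVP//B3LYP-D3(BJ)/def2-SVP in the gas phase. The two sides give a -53.4 kcal/mol reaction energy in electronic energy between the separate, relaxed molecules of the two sides at ωB97M-V/def2-TZVP//B3LYP-D3(BJ)/def2-SVP in the gas phase. The blind forecast of -40.0 kcal/mol for the reaction energy in electronic energy between the separate, relaxed molecules of the two sides at ωB97M-V/def2-TZVP//B3LYP-D3(BJ)/def2-SVP in the gas phase turned out 13.4 kcal/mol too high.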